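`COC(=O)[C:2]1([O:5][C:8](SC)=[S:7])CC[CH2:9]1`

C2 is a ring atom of a four-membered carbocycle and bears a methyl ester group and the oxygen O5. Next to it in the ring stands C9, a methylene carbon that carries H9. O5 is joined to C8, which also bears a methylthio group and a doubly bonded sulfur, S7. The reaction as drawn is `COC(=O)[C:2]1([O:5][C:8](SC)=[S:7])CC[CH2:9]1>>COC(=O)[C:2]1=[CH:9]CC1.CS[C:8](=[O:5])[SH:7]`. As drawn, from left to right, this step is a Chugaev elimination. H9-S7 forms, and H9-C9 and C2-O5 break. C9-C2 rises to a double bond, O5-C8 rises to a double bond, and C8-S7 drops to a single bond. At the transition state the reacting atoms form a ring of six atoms.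

The forecaster reasoned that a tertiary C2 bearing an ester group would already have a weakened carbon-oxygen bond. It expected the emerging double bond to be conjugated with the ester carbonyl, and it thought this would stabilize both the transition state and the product. The forecaster judged that the four-membered ring would hold H9 nearly eclipsed with the substituent on C2, so the cyclic arrangement should cost little. Against this, it expected the new double bond in the four-membered ring to raise both barrier and reaction energy. The forecaster argued that the released fragment would be in a favourable carbonyl-thiol form, and it reasoned that a strong carbon-oxygen single bond would be traded for a carbon-carbon pi bond. The ring cost should still leave the electronic energy change on the uphill side.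

For the numbers that follow, unless the sentence names something else, read every energy as electronic energy at ωB97M-V/def2-TZVP on geometries from B3LYP-D3(BJ)/def2-SVP in the gas phase and every barrier as measured from the reactant at its lowest located minimum. In the calculation, the climb to the saddle point comes out as a 44.3 kcal/mol barrier at ωB97M-V/def2-TZVP//B3LYP-D3(BJ)/def2-SVP in the gas phase, in electronic energy, above the reactant at its lowest located minimum. The blind forecast of 33.0 kcal/mol for the barrier in electronic energy above the reactant at its lowest located minimum at ωB97M-V/def2-TZVP//B3LYP-D3(BJ)/def2-SVP in the gas phase was 11.3 kcal/mol too low.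

The next question is what kind of energy is quoted. Zero-point energy is the vibrational energy that a molecule keeps even in its lowest state, and a bare electronic energy leaves it out. With this term included, the same saddle point stands at a 40.3 kcal/mol barrier at ωB97M-V/def2-TZVP//B3LYP-D3(BJ)/def2-SVP in the gas phase, in electronic energy with zero-point energy, above the reactant at its lowest located minimum. Enthalpy comes next, with a 40.4 kcal/mol barrier at ωB97M-V/def2-TZVP//B3LYP-D3(BJ)/def2-SVP in the gas phase, in enthalpy, above the reactant at its lowest located minimum. Free energy then gives a 40.0 kcal/mol barrier at ωB97M-V/def2-TZVP//B3LYP-D3(BJ)/def2-SVP in the gas phase, in free energy (harmonic, 1 atm), above the reactant at its lowest located minimum. The low-mode treatment gives a 40.1 kcal/mol barrier at ωB97M-V/def2-TZVP//B3LYP-D3(BJ)/def2-SVP in the gas phase, in free energy (low modes after Grimme, 1 atm), above the reactant at its lowest located minimum. At B3LYP-D3(BJ)/def2-SVP in the gas phase, free energy (low modes after Grimme, 1 atm) in place of electronic energy lowers the barrier, counted from the reactant at its lowest located minimum, by 4.2 kcal/mol. With the other standard state, the two free energies come to a 40.0 kcal/mol barrier at ωB97M-V/def2-TZVP//B3LYP-D3(BJ)/def2-SVP in the gas phase, in free energy (harmonic, 1 M), above the reactant at its lowest located minimum and a 40.1 kcal/mol barrier at ωB97M-V/def2-TZVP//B3LYP-D3(BJ)/def2-SVP in the gas phase, in free energy (low modes after Grimme, 1 M), above the reactant at its lowest located minimum.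

The zero of the count is a separate choice. The path itself begins at a minimum of its own, and counting from there gives a 38.2 kcal/mol barrier at ωB97M-V/def2-TZVP//B3LYP-D3(BJ)/def2-SVP in the gas phase, in electronic energy, above the minimum at the reactant end of the path.

The step leads on to the two products. The path ends with a reaction energy of 3.3 kcal/mol at ωB97M-V/def2-TZVP//B3LYP-D3(BJ)/def2-SVP in the gas phase, in electronic energy, between the minima at the two ends of the path. The geometry method shows a reaction energy of 1.9 kcal/mol at B3LYP-D3(BJ)/def2-SVP in the gas phase, in electronic energy, between the minima at the two ends of the path. The relaxed molecules show a reaction energy of 16.6 kcal/mol at ωB97M-V/def2-TZVP//B3LYP-D3(BJ)/def2-SVP in the gas phase, in electronic energy, between the separate, relaxed molecules of the two sides. The blind forecast of 7.0 kcal/mol for the reaction energy in electronic energy between the separate, relaxed molecules of the two sides at ωB97M-V/def2-TZVP//B3LYP-D3(BJ)/def2-SVP in the gas phase was 9.6 kcal/mol too low.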